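`Fc1ccccc1[C:9]#[N+:1][S-:7].FC(F)[C:8]#[CH:6]>>Fc1ccccc1-[c:9]1[n:1][s:7][c:8](C(F)F)[cH:6]1`

`Fc1ccccc1[C:9]#[N+:1][S-:7].CO[C:8]#[CH:6]>>CO[c:8]1[s:7][n:1][c:9](-c2ccccc2F)[cH:6]1`

Taken from left to right as drawn, the one reaction is a 1,3-dipolar cycloaddition of a nitrile sulfide to an alkyne and so is the other.

Both the difluoromethyl member and the methoxy member start from the same nitrile sulfide: a fluorophenyl ring on C9, with C9 triple-bonded to N1 and N1 bonded to S7. As drawn, N1 carries a positive charge and S7 a negative one. The second molecule on the left-hand side is a terminal alkyne in each member, with C6 bearing hydrogen and triple-bonded to C8. The right-hand side of each member is one molecule with a five-membered ring of one sulfur, one nitrogen and three carbons. Two new bonds appear there, in both members: C9-C6 forms and S7-C8 forms. Neither side loses a connection between atoms, but the triple bonds C9-N1 and C6-C8 are gone, and each of those atom pairs is joined by a ring bond on the right-hand side. The formal charges on N1 and S7 are gone as well. The one group that is changed sits on C8: difluoromethyl in the difluoromethyl member, bonded through its carbon, and methoxy in the methoxy member, bonded through its oxygen. On the left-hand side it stands on the alkyne carbon that bears no hydrogen, directly on an atom whose bonds change. On the right-hand side it stands on that same atom, C8, a ring carbon between S7 and C6.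

The four reaction energies are electronic energies, computed for the gas phase; two reaction energies within 1.0 kcal/mol of each other are too close to call; otherwise the more negative one is named as the lower; either member's reaction energy is a difference between the separate, relaxed molecules of the two sides: right-hand side less left-hand side; reactants and products keep the structures optimised at B3LYP-D3(BJ)/def2-SVP, at whichever level their energy is computed.

At M06-2X/def2-TZVP the reaction energy of the difluoromethyl member is -84.2 kcal/mol and that of the methoxy member -86.7 kcal/mol: the methoxy member is lower in reaction energy by 2.5 kcal/mol.

Taken at ωB97M-V/def2-TZVP, the reaction energy is -90.6 kcal/mol in the difluoromethyl member's case and -93.8 kcal/mol in the methoxy member's; the methoxy member's reaction energy is the lower of the two, by 3.2 kcal/mol.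

On paper, the methoxy member's reaction forwards and the difluoromethyl member's backwards add up to an exchange, whose energy is the methoxy member's reaction energy less the difluoromethyl member's.

The step from M06-2X/def2-TZVP to ωB97M-V/def2-TZVP changes the reaction energy of the difluoromethyl member by -6.4 kcal/mol and that of the methoxy member by -7.1 kcal/mol; the difference reads -2.5 kcal/mol at M06-2X/def2-TZVP and -3.2 kcal/mol at ωB97M-V/def2-TZVP and so changes by 0.7 kcal/mol.

For 363 pairs from 281 reactions of the class, the median shift of a reaction energy is 7.0 kcal/mol in size, the median change of a difference 0.2 kcal/mol; eight in ten differences change by 0.6 kcal/mol or less; of 195 pairs with a lower member at M06-2X/def2-TZVP, that member is still the lower at ωB97M-V/def2-TZVP in 185, the other one in none, and the call is too close in 10; this pair is part of that count.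

On a further pair from this class, take the difference at ωB97M-V/def2-TZVP to be its value at M06-2X/def2-TZVP: within 0.6 kcal/mol of that value eight times out of ten; in 185 of the 195 ranked pairs the lower member stays the same; for a single reaction energy the median shift is 7.0 kcal/mol, two times the difference's 0.2 kcal/mol or more; agreement between the two settings is counted; the accuracy of either level is a separate matter.

For this pair the rule is off by 0.7 kcal/mol, a miss outside the 0.6 kcal/mol that covers eight pairs in ten; and the methoxy member keeps the lower reaction energy from M06-2X/def2-TZVP to ωB97M-V/def2-TZVP.

How often such an estimate holds was counted on some computed cases of the class; for further cases it may hold less often.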